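The forecaster saw the drawn structures and the list of bonds that change, and it saw no number of the calculation. The reactant `C[C@:2]12[N:9]=[CH:3][C@H:5](C[C@]1(C)C1CC1)[N:1]=[N:4]2` is a bicycle with C2 and C5 as its bridgeheads. Three bridges of two atoms join them: N4 and N1 with a double bond between them, N9 and C3 with a double bond between them, and two carbons, one of which carries a methyl group and a cyclopropyl group. C2 bears a methyl group and is bonded to N9, while C5 bears a hydrogen and is bonded to C3. The products as drawn are `C[C:2]1=[N:9][CH:3]=[CH:5]C[C@]1(C)C1CC1` and `[N:1]#[N:4]`. C2-N4 and N1-C5 break, so the two nitrogens of the bridge leave as one molecule. N4-N1 rises to a triple bond. C2-N9 rises to a double bond, C5-C3 rises to a double bond, and C3-N9 drops to a single bond.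

From these structures the forecaster expected the very strong triple bond of dinitrogen to drive the step. The two breaking bonds were expected to differ. The forecaster reasoned that the cleavage of C2-N4 would be assisted by the adjacent imine, since that unit could delocalize developing radical or cationic character. C5 should get less help from its neighbour C3. The forecaster concluded that the transition state would be concerted but asynchronous, with C2-N4 the longer bond and N1-C5 trailing. The forecaster thought gentle heating should be enough to pass the barrier, and it mistakenly argued that conjugation in the reactant and the product would temper the drive; in fact only the product is conjugated, which adds to the drive. Both bonds were expected to be stretched at the saddle point with geometric reorganization under way, so the forecaster judged the transition state central.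

The search for the saddle point leads to a structure with a single imaginary frequency of 497i cm-1. One breaking bond appears here with C2-N4 at 1.52 Å at the reactant end of the path and C2-N4 at 1.80 Å at the transition state. The forecast of 2.30 Å for C2-N4 was 0.50 Å too long. The other breaking bond appears with N1-C5 at 1.51 Å at the reactant end of the path and N1-C5 at 1.83 Å at the transition state. The forecast of 2.10 Å for N1-C5 was 0.27 Å too long.

How high is the climb to this structure? The level is ωB97M-V/def2-TZVP//B3LYP-D3(BJ)/def2-SVP in the gas phase and the energies are given in electronic energy, unless something else is named; a barrier is counted from the reactant at its lowest located minimum. For the whole step the calculation arrives at a reaction energy in electronic energy between the separate, relaxed molecules of the two sides at ωB97M-V/def2-TZVP//B3LYP-D3(BJ)/def2-SVP in the gas phase that comes to -35.3 kcal/mol. For the saddle point itself, keeping the structures of the saddle point and of the minima on both sides as B3LYP-D3(BJ)/def2-SVP gave them, the barrier in electronic energy above the reactant at its lowest located minimum in the gas phase is 6.9 kcal/mol at B3LYP-D3(BJ)/def2-SVP, 9.5 kcal/mol at M06-2X/6-31G(d), 10.2 kcal/mol at PBE0-D3(BJ)/def2-SVP, 11.5 kcal/mol at ωB97X-D/def2-SVP and 10.1 kcal/mol at ωB97M-V/def2-TZVP. The blind forecast of 27.0 kcal/mol for the barrier in electronic energy above the reactant at its lowest located minimum at ωB97M-V/def2-TZVP//B3LYP-D3(BJ)/def2-SVP in the gas phase was 16.9 kcal/mol too high. The continuum models come next. Going from the gas phase to the SMD (solvation model based on density) continuum model of acetonitrile at B3LYP-D3(BJ)/def2-SVP, in electronic energy, raises the barrier, counted from the reactant at its lowest located minimum, by 2.2 kcal/mol. Going from the gas phase to the SMD (solvation model based on density) continuum model of toluene at B3LYP-D3(BJ)/def2-SVP, in electronic energy, raises the barrier, counted from the reactant at its lowest located minimum, by 1.1 kcal/mol.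

How far have the bonds come at the saddle point? By bond order is meant the Wiberg bond order in the IAO basis, by charge the IAO charge, at B3LYP-D3(BJ)/def2-SVP. The two breaking bonds appear as C2-N4 with a bond order of 0.58 at the transition state and N1-C5 with a bond order of 0.57. The departing pair of nitrogens appears as N4-N1 with a bond order of 2.32. The three ring bonds appear as C2-N9 with a bond order of 1.24, C5-C3 with a bond order of 1.24 and C3-N9 with a bond order of 1.59. The motion across the saddle point involves both breaking bonds: C2-N4 makes up 42% of the stretching of the two breaking bonds in the imaginary mode, and N1-C5 makes up 58% of the stretching of the two breaking bonds in the imaginary mode. Following the path on both sides of that point, the path runs in one stage, and along the path N1-C5 and C2-N4 change together. N1-C5 and C2-N4 are about equally far along at the transition state, with a synchronicity of 0.98 at the transition state. C2-N4 has covered 37% of the way to its product bond order at the transition state, and N1-C5 has covered 39% of the way to its product bond order. On average the two breaking bonds stand at 38% of their change in bond order. As for the character of the saddle point, the blind forecast that the transition state would be central does not hold: the saddle point is early.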